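The alkene `CC(C)O[CH:7]=[C:1](C)C` carries an isopropoxy group on C7 and two methyl groups on C1, while its partner `[CH2:6]=[CH:9][CH:2]=[O:4]` has the carbonyl oxygen O4 on C2, with C9 and the methylene end C6 beyond it. The step as drawn is `[CH2:6]=[CH:9][CH:2]=[O:4].CC(C)O[CH:7]=[C:1](C)C>>CC(C)O[C@@H:7]1[O:4][CH:2]=[CH:9][CH2:6][C:1]1(C)C`. The step drawn here, read from left to right, is a hetero-Diels-Alder reaction of a heterodiene with an alkene. The new bonds are C6-C1 and O4-C7, which close a six-membered ring. C6-C9, C2-O4 and C1-C7 each drops to a single bond, and C9-C2 rises to a double bond. The transition state is endo, and its reacting atoms form a ring of six atoms.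

The forecaster reasoned that the isopropoxy group on C7 would make the alkene electron-rich. It reasoned that the carbonyl oxygen O4 would make the other partner electron-poor, so electron flow should run from the alkene into that partner. The isopropoxy group would also stabilise positive character developing at C7. The two methyl groups on C1 should speed the charge transfer, but they should also burden the carbon that must form the new bond. The forecaster concluded that the barrier would lie a little above that of a partner without those methyl groups. The forecaster reasoned that two new sigma bonds in a six-membered ring should release energy. It expected the loss of conjugation in both partners and the quaternary carbon at C1 to trim that gain.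

For the numbers that follow, unless something else is named, barriers are counted from the separated molecules and given in electronic energy, in the gas phase, at ωB97M-V/def2-TZVP//B3LYP-D3(BJ)/def2-SVP. The calculation arrives at a barrier of 16.0 kcal/mol above the separated molecules, in electronic energy at ωB97M-V/def2-TZVP//B3LYP-D3(BJ)/def2-SVP in the gas phase. The blind forecast of 18.0 kcal/mol for the barrier in electronic energy above the separated molecules at ωB97M-V/def2-TZVP//B3LYP-D3(BJ)/def2-SVP in the gas phase turned out 2.0 kcal/mol too high, which counts as a hit.

The separated molecules are one starting point, and the complex that the two partners form is a second. The same saddle point stands at a barrier of 19.4 kcal/mol above the complex of the two partners, in electronic energy at ωB97M-V/def2-TZVP//B3LYP-D3(BJ)/def2-SVP in the gas phase.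

The level of theory is a further choice. On the same geometries, the barrier in electronic energy above the separated molecules in the gas phase, always with the saddle point and the minima on both sides as optimised at B3LYP-D3(BJ)/def2-SVP, comes to 9.9 kcal/mol at B3LYP-D3(BJ)/def2-SVP, 11.6 kcal/mol at PBE0-D3(BJ)/def2-TZVP, 12.3 kcal/mol at ωB97X-D/def2-SVP and 16.0 kcal/mol at ωB97M-V/def2-TZVP. Two shifts can be read from that series. Set against B3LYP-D3(BJ)/def2-SVP, PBE0-D3(BJ)/def2-TZVP//B3LYP-D3(BJ)/def2-SVP raises the barrier, counted from the separated molecules, by 1.7 kcal/mol; both barriers are in electronic energy in the gas phase. Likewise, set against B3LYP-D3(BJ)/def2-SVP, ωB97X-D/def2-SVP//B3LYP-D3(BJ)/def2-SVP raises the barrier, counted from the separated molecules, by 2.4 kcal/mol; both barriers are in electronic energy in the gas phase.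

The step leads to the ring product. The path closes with a reaction energy that comes to -31.4 kcal/mol between the minima at the two ends of the path, in electronic energy at ωB97M-V/def2-TZVP//B3LYP-D3(BJ)/def2-SVP in the gas phase. The same minima give a reaction energy that comes to -27.8 kcal/mol between the minima at the two ends of the path, in electronic energy at B3LYP-D3(BJ)/def2-SVP in the gas phase. The separate molecules show a reaction energy that comes to -36.2 kcal/mol between the separate, relaxed molecules of the two sides, in electronic energy at ωB97M-V/def2-TZVP//B3LYP-D3(BJ)/def2-SVP in the gas phase. The blind forecast of -25.0 kcal/mol for the reaction energy in electronic energy between the separate, relaxed molecules of the two sides at ωB97M-V/def2-TZVP//B3LYP-D3(BJ)/def2-SVP in the gas phase turned out 11.2 kcal/mol too high.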